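The forecaster's first thought on seeing the structures would be that this is a swap of two groups over one bond. Let us put the reaction on the board: `C[C:1](C)([OH:4])[N:3](N)[NH2:6]>>C[C:1](C)([NH2:6])[N:3](N)[OH:4]`. In the reactant `C[C:1](C)([OH:4])[N:3](N)[NH2:6]`, C1 carries two methyl groups, the hydroxyl oxygen O4 and the nitrogen N3. N3 in turn carries two amino groups, and one of these is N6. In the product `C[C:1](C)([NH2:6])[N:3](N)[OH:4]`, O4 sits on N3 and N6 sits on C1. We read the changes off the drawing: C1-O4 breaks and N3-N6 breaks, while C1-N6 forms and N3-O4 forms. The reacting atoms C1, N3, O4 and N6 make a ring of four atoms at the transition state.

The forecaster reasoned that such a double shift between saturated centres should cost a great deal of energy. It reasoned that C1 should let the hydroxyl group go with some ease, since C1 bears two methyl groups and stands next to the lone pair on N3. It thought that the nitrogen-nitrogen bond would be weak by nature, and that this should help as well. From these two reliefs the forecaster pictured a barrier toward the low side of what it thought common for such exchanges. For the geometry, the forecaster expected C1-O4 to be strongly stretched, and it expected the oxygen to hover over N3 without being bonded to it. On the position of the transition state the forecaster argued that both groups would bridge the axis between C1 and N3, and it guessed a central one.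

The RGD1 data set reports no path followed from this saddle point at a DFT level; it assigned the saddle point to this reaction with a trained classifier. The saddle point and the energies are the set's: electronic energies at B3LYP-D3/TZVP in the gas phase, each side as the set optimised it. Ours, at B3LYP-D3(BJ)/def2-SVP on the set's geometries, are the bond orders (Wiberg, IAO basis) and the IAO charges.

We begin with the geometry of the four-membered ring. For the bond that breaks at carbon, the optimised saddle point has C1-O4 at 2.06 Å at the transition state, and the forecast of 2.20 Å for C1-O4 came out 0.14 Å too long, which counts as a hit. The other contact of the oxygen is N3-O4 at 2.27 Å. The forecast of 1.95 Å for N3-O4 came out 0.32 Å too short. The amino group completes the ring, with C1-N6 at 1.94 Å and N3-N6 at 2.08 Å.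

Next we ask how much of each bond is there at the saddle point. On the two forming bonds, the bond order of C1-N6 at the transition state, 0.39, is larger than that of N3-O4, 0.14. As shares of the change, C1-O4 has made 70% of its change in bond order at the transition state, and N3-N6 has made 64% of its change in bond order. On the forming side, C1-N6 has made 37% of its change in bond order, and N3-O4 has made 12% of its change in bond order. We put the mean below these four on the board: on average the four forming and breaking bonds stand at 46% of their change in bond order. Where the saddle point stands between the two sides is our next question, and the blind forecast that the transition state would be central holds: this is a central transition state.

Now the energies. Between the two sides the data set has a reaction energy that comes to 7.0 kcal/mol. For the way back we write down a reverse barrier above the product that comes to 67.7 kcal/mol. In the forward direction the saddle point stands at a barrier of 74.7 kcal/mol above the reactant, and the blind forecast of 75.0 kcal/mol for the barrier came out 0.3 kcal/mol too high, which counts as a hit.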